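`CC[C:4](=[O:2])/[CH:7]=[C:6](/C)[O:9][C:5](=O)c1ccc(Cl)cc1`

Both reactions run on one chain. C4 carries an ethyl group and the carbonyl oxygen O2. C4 is joined to C7, C7 is double-bonded to C6, and C6 carries a methyl group and O9. O9 holds the acyl carbon C5. The 4-chlorophenyl member starts from `CC[C:4](=[O:2])/[CH:7]=[C:6](/C)[O:9][C:5](=O)c1ccc(Cl)cc1`, the 2-fluorophenyl member from `CC[C:4](=[O:2])/[CH:7]=[C:6](/C)[O:9][C:5](=O)c1ccccc1F`. In both, the acyl group moves from O9 to O2: O2-C5 forms and O9-C5 breaks. C4-C7 rises to a double bond, C6-O9 rises to a double bond, O2-C4 drops to a single bond, and C7-C6 drops to a single bond.

The one change is the aryl ring on C5. That ring sits directly on an atom that gains one bond and loses another. I have three questions. How high is the barrier in each member? What happens to the two bonds at C5? Where does the step end?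

I take the barrier now. Barriers are counted from the reactant at its lowest located minimum; unless something else is named they are given in electronic energy, in the gas phase, at ωB97M-V/def2-TZVP//B3LYP-D3(BJ)/def2-SVP. In the calculation, going from the 4-chlorophenyl member to the 2-fluorophenyl member lowers the barrier in electronic energy above the reactant at its lowest located minimum at ωB97M-V/def2-TZVP//B3LYP-D3(BJ)/def2-SVP in the gas phase by 2.5 kcal/mol, from 16.2 kcal/mol to 13.7 kcal/mol.

I move to the saddle points. Bond orders are Wiberg bond orders in the IAO basis, at B3LYP-D3(BJ)/def2-SVP. I begin with the new bond at C5, O2-C5. Between the optimised structures, O2-C5 at the transition state of the 2-fluorophenyl member, 1.68 Å, is shorter than that bond at the transition state of the 4-chlorophenyl member, 1.72 Å.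

Next comes the bond that breaks at C5, O9-C5, and how evenly the two bonds change. Across the pair, the two members are about the same in the O9-C5 distance, the mean share of their change in bond order that the two forming and breaking bonds have made and the synchronicity, all at the transition state.

Which bond at C5 has come further in each member? I take the 4-chlorophenyl member. At the transition state of the 4-chlorophenyl member, O2-C5 and O9-C5 are about equally far along, and O2-C5 at the transition state of the 4-chlorophenyl member, 1.72 Å, and O9-C5, 1.71 Å, are about the same. Now the 2-fluorophenyl member. O2-C5 and O9-C5 are about equally far along at the transition state of the 2-fluorophenyl member, and O2-C5 at the transition state of the 2-fluorophenyl member, 1.68 Å, and O9-C5, 1.68 Å, are about the same. Along the path, the transition state is central in both members.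

Where does the step end? The acyl group now sits on O2, and O9 is a carbonyl oxygen on C6. Set side by side, the reaction energy in electronic energy between the separate, relaxed molecules of the two sides at ωB97M-V/def2-TZVP//B3LYP-D3(BJ)/def2-SVP in the gas phase for the 4-chlorophenyl member, 0.4 kcal/mol, and that for the 2-fluorophenyl member, 0.3 kcal/mol, are about the same.

I return to the barriers once more. The calculation adds that the barrier in electronic energy above the reactant at its lowest located minimum at B3LYP-D3(BJ)/def2-SVP in the gas phase for the 4-chlorophenyl member, 15.4 kcal/mol, is higher than that for the 2-fluorophenyl member, 12.9 kcal/mol.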